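Which groups sit on or next to the reacting atoms of `O=[CH:7][CH2:9][CH2:6]C1CC1>>C1CC1[CH:6]=[CH2:9].O=[CH2:7]`? C7 is the aldehyde carbon, with its oxygen doubly bonded and one hydrogen of its own. C6 is a methylene carbon that carries the cyclopropyl group and H6. C9 is the methylene carbon between C6 and C7.

A carbon-hydrogen bond forms, a carbon-carbon bond breaks, a carbon-hydrogen bond breaks and a carbon-carbon single bond becomes a double bond: this pattern the step shares with the other members of its class, steps that start from one molecule, all from two public data sets, all recomputed at one level. The class takes in which changing bonds share an atom and leaves out all else in a structure; in size the members go up to 10 non-hydrogen atoms.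

What kind of molecule starts the step? One open-chain aldehyde, its chain of C7, C9 and C6 ending in the cyclopropyl group.

Which bonds change, and between which atoms? C7-H6 forms and C6-H6 breaks. C7-C9 breaks, which parts the chain into two molecules. C9-C6 rises to a double bond.

How are the reacting atoms arranged at the saddle point? C7, C9, C6 and H6 form a ring of four atoms there.

What is new in the products? The alkene `[CH2:9]=[CH:6]C1CC1`, vinylcyclopropane, has C6 bearing the cyclopropyl group and one hydrogen, and C9 as a terminal methylene. Formaldehyde, `[CH2:7]=O`, has C7 bearing its oxygen and two hydrogens, the former H6 among them.

B3LYP-D3(BJ)/def2-SVP for energies, geometries and harmonic frequencies alike, an ideal gas at 298.15 K and 1 atm; in this class one molecule passes through the saddle point, and barriers count from the minimum at the reactant end of the path. Zero-point energy, thermal enthalpy and entropy all change on the way up; the first two changes, and minus the temperature times the third, make the electronic barrier a free energy of activation. A correction of -3.0 kcal/mol leads from this step's barrier of 73.9 kcal/mol in electronic energy to 70.9 kcal/mol in free energy. 270 steps counted for the class: a median correction of -3.1 kcal/mol, four in five between -6.1 kcal/mol and -2.0 kcal/mol; this step's correction lies inside that range. For a further step of the class: its electronic barrier less 3.1 kcal/mol, margin 3.0 kcal/mol: enough in at least four of five counted steps. The rule's answer for this step is 70.8 kcal/mol, the calculated barrier 70.9 kcal/mol; they part by 0.1 kcal/mol: inside the margin.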